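Let us take this molecule apart as it is drawn, `C[C:4](C)=[C:8](O)[CH:5]=[CH2:2]`, and see what sits where. C4 carries two methyl groups and is joined by a double bond to C8. C8 carries the hydroxyl group and is joined by a single bond to C5. C5 bears one hydrogen and is joined by a double bond to C2, a methylene end. So you have four carbons in a row, with two double bonds and a single bond between them, and the substituents are gathered at one end of the chain and on the inner carbon next to it.

Now look at the product, `C[C:4]1(C)[CH2:2][CH:5]=[C:8]1O`. What is new? C4-C2 forms, and that one bond ties the two ends of the chain into a ring of four carbons. Inside the chain the drawn pattern is turned round. C8-C4 drops to a single bond. C8-C5 rises to a double bond. C5-C2 drops to a single bond. The hydroxyl group stays on C8, which is now an alkene carbon of the ring, and the two methyl groups stay on C4, which now has four carbon neighbours. The reacting atoms themselves make up the ring of four at the transition state.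

What do you still need to know? How high is the climb? Where on the path does the top lie? How far has the new bond come at the points on either side of it? And does the path pass through any resting place on the way?

Two conventions are needed for the walk. For the energies, barriers are counted from the minimum at the reactant end of the path; unless something else is named they are given in electronic energy, in the gas phase, at B3LYP-D3(BJ)/def2-SVP. For the bonds, the bond orders are of Wiberg's kind, in the IAO basis and the charges are IAO charges.

Start on the reactant side and keep your eye on the two chain ends, C4 and C2. The calculation finds that at 26% of the stretch of the path in which the bonds change the electronic energy at B3LYP-D3(BJ)/def2-SVP in the gas phase is 33.9 kcal/mol above the minimum at the reactant end of the path, with C4-C2 at 2.48 Å (bond order 0.23).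

Where is the top? According to the calculation, the transition state lies at 53% of the stretch of the path in which the bonds change, and judged by how far the bond changes have come, the transition state is central. As for the new bond, C4-C2 reaches half of its change at 51% of the stretch of the path in which the bonds change.

Now step across to the product side and look at the same pair of atoms again. There the calculation finds that at 74% of the stretch of the path in which the bonds change the electronic energy at B3LYP-D3(BJ)/def2-SVP in the gas phase is 36.5 kcal/mol above the minimum at the reactant end of the path, with C4-C2 at 2.02 Å (bond order 0.77).

Is there a resting place between the two ends? The calculation finds that the path runs in one stage.

That leaves the height. For the ring closure the calculation gives a barrier of 42.2 kcal/mol in electronic energy above the minimum at the reactant end of the path at B3LYP-D3(BJ)/def2-SVP in the gas phase. On the same geometries it gives a barrier of 43.5 kcal/mol in electronic energy above the minimum at the reactant end of the path at ωB97M-V/def2-TZVP//B3LYP-D3(BJ)/def2-SVP in the gas phase.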